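How high is the barrier in the step below, and how close must the two reacting carbons stand at its transition state?

The step as drawn: `c1(ccccc1)CNC(=O)c1ccc(-c2c([c:1]c(C(C)(C)C)cc2)OC[CH:6]=[CH2:5])cc1>>[c:1]12c(ccc(-c3ccc(cc3)C(=O)NCc3ccccc3)c2OC[C@H:6]1[CH2:5])C(C)(C)C`

The drawing shows an attack of an aryl radical on an allyl group that closes a five-membered ring.

What has to change? In the reactant, C1 is the ring carbon with the open valence. It lies between the carbon that bears the oxygen and the carbon that bears the tert-butyl group. The oxygen carries the allyl group: a methylene group joined to C6, and C6 double-bonded to the terminal carbon C5.

One bond forms, C6-C1, and none breaks. C5-C6 becomes a single bond, and in the product C5 is a methylene carbon with the open valence, attached to C6. The new ring runs from C1 through the oxygen-bearing carbon, the oxygen and the methylene group to C6.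

Two questions arise for the transition state. How near do C6 and C1 come, and how far has C5-C6 stretched from its drawn double bond? In the reactant, the allyl group shows C5-C6 at 1.32 Å at the path's start. The transition state has a C6-C1 length of 2.30 Å in the transition state beside C5-C6 measuring 1.35 Å at the transition state. The product shows C6-C1 at 1.52 Å at the path's product end and a C5-C6 distance of 1.49 Å at the product end.

What does that geometry cost? For the energies, gas-phase free energy (low modes treated after Grimme, 298 K, 1 atm) is meant, measured from the minimum on the reactant side. Both energies and geometries come from OrbMol v2, a neural network potential. This closure has a 4.8 kcal/mol barrier. Where does the step finish? The calculation yields a reaction energy of -28.4 kcal/mol between the path's two minima. The path was followed from one starting conformer. The potential stands in for ωB97M-V in def2-TZVPD.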